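Which bonds have to be made and broken in `Fc1ccccc1[C:6]#[N+:9][S-:2].CO[C:1]#[CH:5]>>CO[c:1]1[c:6](-c2ccccc2F)[n:9][s:2][cH:5]1`, and what stands on each side of the arrow?

Two bonds have to be made, C6-C1 and S2-C5, and none has to be broken. The two molecules on the left end up as one on the right. As drawn, from left to right, this step is a 1,3-dipolar cycloaddition of a nitrile sulfide to an alkyne.

Take the nitrile sulfide next. Its C6 is bonded to a benzene ring, and the ring carbon beside that attachment point carries fluorine. C6 is tied to N9 by a triple bond. N9 carries a formal positive charge, and S2, bonded to N9, carries a formal negative charge. In the alkyne, C1 and C5 share a triple bond, C1 carries a methoxy group through its oxygen, and C5 carries a hydrogen.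

On the right, the new bond C6-C1 joins the carbon bearing the fluorophenyl group to the carbon bearing the methoxy group. The new bond S2-C5 joins sulfur to the carbon bearing the hydrogen. A five-membered ring of C1, C6, N9, S2 and C5 closes, and N9 and S2 carry no formal charge in it. C6-N9 and C1-C5, drawn triple on the left, are ring bonds on the right.

Each reaction energy is taken between the separate, relaxed molecules of the two sides; electronic energies in the gas phase are used throughout; the geometries come from B3LYP-D3(BJ)/def2-SVP and stay the same at both levels. From B3LYP/def2-SVP to B3LYP-D3(BJ)/def2-SVP this step's reaction energy goes from -77.2 kcal/mol to -84.8 kcal/mol; the shift is -7.6 kcal/mol. Among the 396 steps counted for this class, shifts run from -10.6 kcal/mol to -7.0 kcal/mol in eight cases of ten, with a median of -8.8 kcal/mol; among those counted, this step lies inside that span. For a further step of this class, the class's rule gives that step's reaction energy at B3LYP-D3(BJ)/def2-SVP as the one at B3LYP/def2-SVP less 8.8 kcal/mol; 1.8 kcal/mol is the margin, that span's farthest reach from its median; that margin is on the change of level alone. Applied to this step, the rule turns -77.2 kcal/mol into -86.0 kcal/mol (less 8.8 kcal/mol); the value computed at B3LYP-D3(BJ)/def2-SVP is -84.8 kcal/mol, 1.2 kcal/mol away, inside the margin. On the same geometries the more reliable ωB97M-V/def2-TZVP gives this step a reaction energy of -92.7 kcal/mol.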